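The bonds that have to be made and broken, named by their atom labels, stand in this drawing: `CC(C)[CH-:2][N+:8](C)(C)[CH2:3][CH3:6]>>[CH2:6]=[CH2:3].CC(C)[CH2:2][N:8](C)C`. As drawn, from left to right, this step is an alpha',beta elimination of a free ammonium ylide over five centres, the ylide carbon taking the beta hydrogen, giving an alkene and a tertiary amine. One bond is new on the product side: H6-C2, which joins the hydrogen H6 to the ylide carbon C2. Two are gone: H6-C6, and C3-N8, the bond that held the ethyl group on nitrogen. C6-C3 rises to a double bond. On the left stands a single molecule, `[CH3:6][CH2:3][N+:8](C)(C)[CH-:2]C(C)C`, neutral overall, with a formal plus charge on N8 and a formal minus charge on C2. C2 bears an isopropyl group and one hydrogen of its own; N8 bears two methyl groups beside the ethyl group. On the right stand two molecules, both uncharged. One is ethene, `[CH2:6]=[CH2:3]`, made up of C6 and C3 with their remaining hydrogens. The other is the tertiary amine `CC(C)[CH2:2][N:8](C)C`, in which C2 is a methylene carbon with two hydrogens, the former H6 among them, and N8 is a neutral nitrogen. Everything here is at B3LYP-D3(BJ)/def2-SVP in the gas phase, the geometries and harmonic frequencies too; for both reaction energies the reactant side's energy is taken off the product side's: a difference between the separate, relaxed molecules of the two sides; throughout this class one molecule becomes two; free energies are for ideal gases at 298.15 K, each species at 1 atm. This step has an electronic reaction energy of -41.7 kcal/mol; in free energy it stands at -56.6 kcal/mol: a correction of -14.9 kcal/mol. The entropy term alone comes to -12.8 kcal/mol: two molecules move and turn freely where one did, and what was vibration is now free motion; beside the entropy term stands -2.1 kcal/mol of zero-point energy and thermal enthalpy. Across all classes, over 8,144 computed steps in which one molecule becomes two (none larger than 24 non-hydrogen atoms), the median of the corrections is -15.1 kcal/mol and four in five fall between -17.1 kcal/mol and -13.3 kcal/mol; for a similar step of a class not counted here: take 15.1 kcal/mol off its electronic reaction energy; margin 2.0 kcal/mol. The margin is too narrow for some kinds of splitting, though, which take off about 18 kcal/mol. The 34 steps counted for this class have their median correction at -14.8 kcal/mol, and four in five of the corrections lie between -15.4 kcal/mol and -14.6 kcal/mol; this step lies inside that range. On a further step of the class the estimate of the reaction energy in free energy is its electronic reaction energy less 14.8 kcal/mol, give or take 0.6 kcal/mol, that range's farthest reach from its median; what the margin covers is the correction's spread, not the error of a reaction energy. On this step the coarser rule gives -56.8 kcal/mol against -56.6 kcal/mol computed: 0.2 kcal/mol apart, inside the coarser rule's margin of 2.0 kcal/mol. With the class known, -41.7 kcal/mol less 14.8 kcal/mol comes to -56.5 kcal/mol, which leaves 0.1 kcal/mol to the computed -56.6 kcal/mol, inside the class's margin of 0.6 kcal/mol; of the two the class's rule lands nearer.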